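`O=[S@:6]1[O:1][CH2:9][CH:2]=[CH:5][C@@H:3]1C1CCCC1`

Study note, for later: start with the ring. Six atoms make it up, in order S6, O1, C9, C2, C5, C3, and back to S6. S6 also carries a second oxygen outside the ring, C3 carries the cyclopentyl group, C9 is a methylene, and C2 and C5 share the ring's only carbon-carbon double bond. As drawn, the step runs `O=[S@:6]1[O:1][CH2:9][CH:2]=[CH:5][C@@H:3]1C1CCCC1>>O=[S:6]=[O:1].C1CCC(/[CH:3]=[CH:5]\[CH:2]=[CH2:9])C1`. As drawn, from left to right, this step is a retro-hetero-Diels-Alder loss of sulfur dioxide from a sultine to a diene.

Reading the two sides against each other: C3-S6 breaks and C9-O1 breaks. The sulfur leaves with both its oxygens, as sulfur dioxide. The four carbons C3, C5, C2 and C9 stay joined as an open chain, with the cyclopentyl group still on C3. In the drawing, C3-C5 rises to a double bond, C2-C9 rises to a double bond, and C5-C2 drops to a single bond. On the sulfur side, O1-S6 rises to a double bond. The new C3-C5 double bond is drawn cis, with the cyclopentyl group and C2 on the same side.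

Three things to work out from here: the place of the transition state, its height, and the way C3-S6 and C9-O1 share their change. Conventions first: unless something else is named, an energy here is an electronic energy at B3LYP-D3(BJ)/def2-SVP in the gas phase, and a barrier is counted from the minimum at the reactant end of the path. The bond orders are of Wiberg's kind, in the IAO basis and the charges are IAO charges.

Where does the transition state lie on the path? The transition state comes at 46% of the stretch of the path in which the bonds change. The reacting atoms there form a ring of six atoms, and the shape is endo. Look at C3-S6 and C9-O1 at that point. 46% into the stretch of the path in which the bonds change, the electronic energy at B3LYP-D3(BJ)/def2-SVP in the gas phase stands at 24.3 kcal/mol above the minimum at the reactant end of the path; C3-S6 is 2.30 Å long (bond order 0.39), C9-O1 is 1.96 Å long (0.41).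

How high is that saddle point? The calculation gives a 24.3 kcal/mol barrier in electronic energy above the minimum at the reactant end of the path at B3LYP-D3(BJ)/def2-SVP in the gas phase. Next to it goes a 28.7 kcal/mol barrier in electronic energy above the minimum at the reactant end of the path at ωB97M-V/def2-TZVP//B3LYP-D3(BJ)/def2-SVP in the gas phase.

How far have the two breaking bonds come at the transition state? The two breaking bonds have made 56% of their change in bond order at the transition state, on average: by that measure (under 40% early, over 60% late) it is central; where it lies on the way, in per cent of the stretch, is another measure.

The path has a single stage. Do C9-O1 and C3-S6 change one after the other or in step? Along the path C9-O1 and C3-S6 change together. For my notes, C9-O1 reaches half of its change at 43% of the stretch of the path in which the bonds change, and C3-S6 reaches half of its change at 43% of that stretch.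

Look at C3-S6 and C9-O1 once more, beyond the saddle point. 75% into the stretch of the path in which the bonds change, the electronic energy at B3LYP-D3(BJ)/def2-SVP in the gas phase stands at 17.4 kcal/mol above the minimum at the reactant end of the path; C3-S6 is 2.55 Å long (bond order 0.15), C9-O1 is 2.40 Å long (0.10). The point at 75% of that stretch is not the path's end: its energy stands 7.9 kcal/mol above the minimum at the product end of the path. The step comes out with a reaction energy of 9.5 kcal/mol in electronic energy between the minima at the two ends of the path at B3LYP-D3(BJ)/def2-SVP in the gas phase.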